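Which bonds have to be made and which broken can be read from the drawing: `[CH2:5]=[S+:8][O-:4].C[C:3]#[C:1]C>>C[C:3]1=[C:1](C)[O:4][S:8][CH2:5]1`. As drawn, from left to right, this step is a 1,3-dipolar cycloaddition of a sulfine (a thiocarbonyl oxide) to an alkyne. Two bonds form, C5-C3 and O4-C1, and none breaks outright. The sulfine has its three reacting atoms in a row: a methylene carbon, C5, double-bonded to S8, and O4 on the other side of S8. S8 bears a formal positive charge and O4 a formal negative one. The alkyne has C3 and C1 joined by the triple bond. Each of these carbons carries one methyl group, so either one can take O4 as drawn. C5-S8 drops to a single bond. C3-C1 is a double bond in the product, a neutral ring of five atoms in which S8 stands between O4 and C5. The barriers told here are electronic energies, all at B3LYP-D3(BJ)/def2-SVP; a solvent model enters by single points alone, on the geometries optimised in the gas phase; a barrier is counted from the separated molecules. This step has a barrier of 13.4 kcal/mol in the gas phase and one of 15.8 kcal/mol in a conductor-like polarizable continuum model of acetonitrile; that makes a shift of +2.4 kcal/mol. With 695 steps of this class counted, a median shift of +3.1 kcal/mol is found, and a span of +1.5 kcal/mol to +4.2 kcal/mol for eight of ten; this step belongs to those counted and lies within that span. Should a further step of the class come up, add 3.1 kcal/mol to its barrier in the gas phase to estimate the one in the conductor-like model of acetonitrile; that estimate has a margin of 1.6 kcal/mol, the span's greatest distance from the median; the margin takes up the spread of the shift: how near a continuum model comes to a real solvent is another matter; with 1.6 kcal/mol of margin on 3.1 kcal/mol, eight cases of ten share the sign of the shift, while its size runs from +1.5 kcal/mol to +4.2 kcal/mol. On the present step 13.4 kcal/mol plus 3.1 kcal/mol comes out at 16.5 kcal/mol; computed in the conductor-like model of acetonitrile, the barrier is 15.8 kcal/mol; the two lie 0.7 kcal/mol apart, inside the margin; had nothing been added, 2.4 kcal/mol would lie between the two. The def2-SVP basis is too small for the bonds of oxidised sulfur. This step's gas-phase barrier is better taken from ωB97M-V/def2-TZVP, which on the same geometries gives 23.3 kcal/mol.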